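For the reaction `C[C@]12CCC[C@@](C)(N=C=S)[C@@H]1C[C@H]([CH2:2]C2)C(C)=C.c12c(C([N:1](C2=O)[O:7])=O)cccc1>>N(=C=S)[C@]1([C@@H]2C[C@@H](C(C)=C)[CH:2]C[C@]2(CCC1)C)C.C1([N:1]([OH:7])C(=O)c2c1cccc2)=O`, what does it cost to carry H2 from C2 to O7?

The reaction is a hydrogen atom transfer to the phthalimide N-oxyl radical.

The drawn structures set the task: C2-H2 breaks and H2-O7 forms. On the substrate, C2 is a ring methylene carbon of a fused bicyclic skeleton. One of its ring neighbours bears the isopropenyl group; the other is a methylene carbon attached to a quaternary ring-fusion carbon that carries a methyl group. The isothiocyanate group stands on the other ring, on a carbon that also bears a methyl group. In the product, C2 keeps one hydrogen and holds the unpaired electron. On the phthalimide oxyl, O7 is attached to N1, and N1 sits between the two carbonyl carbons of an imide ring fused to a benzene ring.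

Where does H2 stand between C2 and O7 at the saddle point? The optimised structures place C2-H2 at 1.09 Å at the reactant end of the path. Between the two heavy atoms, the calculation yields an H2-O7 distance of 1.21 Å and C2-H2 at 1.33 Å in the transition state. On the other side stands H2-O7 at 0.98 Å in the path's last minimum.

N1-O7 is drawn as a single bond on both sides. What do the computed distances show for it? The three structures carry N1-O7 at 1.25 Å at the start of the path, N1-O7 at 1.33 Å at the saddle point and N1-O7 at 1.36 Å at the path's end.

That leaves the energy, and one convention covers it: the scale is gas-phase free energy (low modes treated after Grimme, 298 K, 1 atm), from the two partners' complex.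

A neural network potential named OrbMol v2 yielded both energies and geometries. The potential mimics ωB97M-V with def2-TZVPD. A small network taught on like steps at the potential's target DFT level adjusted the electronic energies and left the geometries unchanged.

How high is the climb to the transition state? The calculation returns an activation barrier of 22.2 kcal/mol. And where does the step finish? The two sides differ by a 15.1 kcal/mol reaction energy between the path's two minima, where the products lie together as one complex. One arrangement and conformer of the partners was followed, and a lower one may exist. The thermal terms come from the uncorrected potential.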